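Which bonds are new and which are gone in the step `C[C:8](/[CH:5]=[C:6](/OC(F)(F)F)[CH:1]=[CH2:2])=[C:4]=O>>C[C:8]1=[CH:5][C:6](OC(F)(F)F)=[CH:1][CH2:2][C:4]1=O`, and where does this step stand in its class?

The atoms that join are C4 and C2. C4 is the ketene carbon, double-bonded to oxygen and to C8, and C2 is a methylene end, double-bonded to C1. Next to C4, the atom C8 carries a methyl group. Further along the chain, C6 carries a trifluoromethoxy group, attached through its oxygen, while C5 and C1 each carry one hydrogen.

The step drawn here, read from left to right, is a six-electron ring closure of a dienylketene to a cyclohexa-2,4-dienone.

The reactant is an open chain running C4, C8, C5, C6, C1, C2, with double bonds at C4-C8, C5-C6 and C1-C2. The product is a six-membered carbon ring bearing a ketone. C4-C2 forms as a new single bond and closes that ring. No bond breaks as drawn. C4-C8 drops to a single bond, C5-C6 drops to a single bond and C1-C2 drops to a single bond. C8-C5 rises to a double bond, and C6-C1 rises to a double bond. In the product, C4 is the carbonyl carbon of the ring ketone, bonded to C8 and C2, and C2 is a ring methylene between C1 and C4.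

Both levels are run on one set of geometries, from B3LYP-D3(BJ)/def2-SVP; reaction energies are differences between the reactant and the product, each at its lowest located minimum; all energies are electronic energies in the gas phase.

At B3LYP-D3(BJ)/def2-SVP this step's reaction energy is -30.3 kcal/mol; at B3LYP-D3(BJ)/def2-TZVP it is -27.4 kcal/mol: the reaction energy shifts by +2.9 kcal/mol.

In this class, with 127 steps counted, the shift has its median at +3.3 kcal/mol; +2.5 kcal/mol to +4.2 kcal/mol holds eight of ten; among those counted, this step lies inside that span.

For a further step of this class, the class's rule gives that step's reaction energy at B3LYP-D3(BJ)/def2-TZVP as the one at B3LYP-D3(BJ)/def2-SVP plus 3.3 kcal/mol, usually to within 0.9 kcal/mol (how far that span reaches from its median); the margin tells how well the one level can stand in for the other in this class, not how accurate either is.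

On this step: -30.3 kcal/mol plus 3.3 kcal/mol gives -27.0 kcal/mol; the calculation at B3LYP-D3(BJ)/def2-TZVP has -27.4 kcal/mol, 0.4 kcal/mol away, inside the margin.

How often such an estimate holds was counted on some computed cases of the class; for further cases it may hold less often.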